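I look at the structure: `c1cc2CC(=Nc2cc1)[N:1]1[CH2:4][CH2:6][N:5]([CH2:3][CH2:7]1)[C@@H:2](CC)c1n(Cc2sccc2)nnn1`. I start at the ethyl end. That ethyl group hangs on C2, which also holds a hydrogen and a tetrazole ring. I follow the tetrazole briefly. C2 sits on its only ring carbon. The ring nitrogen beside that carbon carries a methylene group, and the methylene leads out to a thiophene ring. I go back to C2 and step along C2-N5. N5 belongs to the saturated ring. I walk around it: N5-C3, C3-C7, C7-N1, N1-C4, C4-C6, C6-N5. All four ring carbons are methylene groups, and N1 faces N5 across the ring. N1 carries the imine carbon of a ring fused to benzene. That carbon and N1 form an amidine unit. The moving part is the ring path from C6 through C4, N1, C7 and C3 to N5.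

The step is a piperazine ring moving out of its chair. Each ring nitrogen carries a large substituent, and both travel with the ring. Behind coordinates and energies stands a neural network potential, OrbMol v2. The drawing leaves several matters open. Is C2 axial or equatorial on N5? What shape does the ring take at each end of the step? Is N1 pyramidal or flat, and does that change along the path? Does N5 stay pyramidal? How tall is the climb, and where does the step end?

I take the shapes first. C2 on N5 is equatorial in the starting chair. The two minima are a chair and a boat-like form. In the chair the total of the bond angles around N1 is about 350°, at the saddle point 360°, in the boat-like form about 360°. The sum of the three bond angles at N5 is about 330° in the chair, 331° in the transition state and about 335° in the boat-like form. The potential was trained to match ωB97M-V/def2-TZVPD. Now I turn to the energies. Gas-phase electronic energy is meant, counted from the starting minimum, unless noted. I find a climb of 4.9 kcal/mol in electronic energy to the saddle point, and I read 5.0 kcal/mol as the free energy of activation at 298 K (Grimme's treatment of low modes). The path was followed from a single starting conformer. I also note a return barrier of 1.3 kcal/mol in electronic energy. The step ends 3.6 kcal/mol above its start in electronic energy. In free energy at 298 K, the end minus the start is 3.7 kcal/mol. The step stops before the other chair, which was left out.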